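`C[C:7](=[CH2:9])[C:4](F)=[CH2:1].C[CH:6]=[O:2]`

We start with the bonds on the board. C9-C6 and C1-O2 are the two bonds that form. C6-O2 drops to a single bond, C9-C7 and C4-C1 each drop to a single bond, and C7-C4 rises to a double bond. C9 joins C6 and C1 joins O2, so a ring closes through C1, O2, C6, C9, C7 and C4. We write the whole step for the methyl member as `C[C:7](=[CH2:9])[C:4](F)=[CH2:1].C[CH:6]=[O:2]>>C[C:7]1=[C:4](F)[CH2:1][O:2][C@H:6](C)[CH2:9]1`.

The diene `[CH2:9]=[C:7](C)[C:4](=[CH2:1])F` is common to both members, with a methyl group on C7, a fluorine on C4 and methylene ends at C1 and C9. The aldehyde changes: `C[CH:6]=[O:2]` in the methyl member, `[O:2]=[CH:6]C(F)(F)F` in the trifluoromethyl member. The one group that differs stands on C6, an atom that gains a bond, and O2 next to it gains the other new bond. For both members the reacting atoms form a ring of six atoms at the transition state, and the shape is endo.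

What do we want to know? How high is the barrier in each member? What happens at C9-C6, the bond at the changed atom, and what happens at C1-O2, one atom further out? Where does each member end?

What follows is electronic energy at ωB97M-V/def2-TZVP on geometries from B3LYP-D3(BJ)/def2-SVP in the gas phase wherever nothing else is named, with each barrier counted from the separated molecules. In the calculation, from the methyl member to the trifluoromethyl member the barrier in electronic energy above the separated molecules at ωB97M-V/def2-TZVP//B3LYP-D3(BJ)/def2-SVP in the gas phase goes down by 10.9 kcal/mol, from 28.9 kcal/mol to 18.0 kcal/mol.

Now we look at the two transition states, one bond at a time. For what comes next, the bond orders are of Wiberg's kind, in the IAO basis, at B3LYP-D3(BJ)/def2-SVP. The group stands on C6. The bond to ask about next is C9-C6. How long is it? C9-C6 at the transition state of the methyl member, 1.99 Å, is longer than that bond at the transition state of the trifluoromethyl member, 1.95 Å. And how far has it come? The share of its change in bond order that C9-C6 has made at the transition state of the methyl member, 51%, and that at the transition state of the trifluoromethyl member, 50%, are about the same.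

We turn to the other new bond, C1-O2, and ask the same two questions. C1-O2 at the transition state of the methyl member, 2.06 Å, is shorter than that bond at the transition state of the trifluoromethyl member, 2.20 Å. The share of its change in bond order that C1-O2 has made at the transition state of the trifluoromethyl member, 27%, is smaller than that at the transition state of the methyl member, 35%.

Which of the two new bonds has come further inside each member? At the transition state of the methyl member, C9-C6 is further along than C1-O2, and C9-C6 is further along than C1-O2 at the transition state of the trifluoromethyl member. Where does each transition state stand on the path? The transition state of the methyl member is central, and the transition state of the trifluoromethyl member is early.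

Then we go to the end of the step, the product ring on each side. Here the calculation finds that the reaction energy in electronic energy between the separate, relaxed molecules of the two sides at ωB97M-V/def2-TZVP//B3LYP-D3(BJ)/def2-SVP in the gas phase for the methyl member, -26.3 kcal/mol, is higher than that for the trifluoromethyl member, -34.9 kcal/mol.

And the barrier beside the C1-O2 distance at the transition state?

In this pair the lower barrier in electronic energy above the separated molecules at ωB97M-V/def2-TZVP//B3LYP-D3(BJ)/def2-SVP in the gas phase goes with the longer C1-O2 distance at the transition state.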